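`COC(=O)C[C@:9]12O[C@H:6]([CH:4]=[CH:3]1)[C:5](C(F)(F)F)=[C:7]2C(F)(F)F>>COC(=O)C[c:9]1o[cH:6][c:5](C(F)(F)F)[c:7]1C(F)(F)F.[CH:3]#[CH:4]`

`FC(F)(F)[C:5]1=[C:7](C(F)(F)F)[C@@:9]2(c3cccc(Cl)c3)O[C@@H:6]1[CH:4]=[CH:3]2>>FC(F)(F)[c:5]1[c:7](C(F)(F)F)[c:9](-c2cccc(Cl)c2)o[cH:6]1.[CH:3]#[CH:4]`

Each of the two reactions drawn here, read from left to right, is a retro-Diels-Alder loss of an alkyne from a 7-oxanorbornadiene to a furan.

The (methoxycarbonyl)methyl member and the 3-chlorophenyl member share one bicyclic skeleton. Its bridgehead carbons are C9 and C6, and three bridges join them: one oxygen atom, the alkene carbons C3 and C4, and the alkene carbons C7 and C5. C3 is bonded to C9 and C4 to C6; likewise, C7 is bonded to C9 and C5 to C6. Each of C5 and C7 carries a trifluoromethyl group, and each of C3, C4 and C6 carries a hydrogen atom.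

In both members the bonds C9-C3 and C6-C4 break. The drawing shows no new connection between atoms. C7-C5 drops to a single bond, and C9-C7 and C5-C6 each rise to a double bond. The oxygen atom stays bonded to C9 and C6, and these three atoms with C7 and C5 make up the furan ring. The furan is a five-membered ring with one oxygen atom. C3 and C4 leave as acetylene, the second product of both members, with C4-C3 drawn as a triple bond.

The one group that is changed sits on C9, a bridgehead and an end of the breaking bond C9-C3. In the (methoxycarbonyl)methyl member it is a methylene carbon bonded to C9 and capped by the methyl ester group. In the 3-chlorophenyl member it is a benzene ring bonded to C9 through a ring carbon, with a chlorine atom meta to that link. In each furan product the group stays on C9, next to the ring oxygen and to C7.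

One set of geometries, from B3LYP-D3(BJ)/def2-SVP, serves both levels; the barriers are given in electronic energy, in the gas phase; a gap is called only where it is larger than 1.0 kcal/mol; either member's barrier starts from the reactant at its lowest located minimum.

At M06-2X/def2-TZVP the calculation gives 37.3 kcal/mol for the (methoxycarbonyl)methyl member and 35.2 kcal/mol for the 3-chlorophenyl member; the gap is 2.1 kcal/mol, and the lower barrier is the 3-chlorophenyl member's.

At ωB97M-V/def2-TZVP one finds a barrier of 40.9 kcal/mol for the (methoxycarbonyl)methyl member and of 39.7 kcal/mol for the 3-chlorophenyl member, a gap of 1.2 kcal/mol with the 3-chlorophenyl member as the lower.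

The barriers move by +3.6 kcal/mol for the (methoxycarbonyl)methyl member and by +4.5 kcal/mol for the 3-chlorophenyl member between M06-2X/def2-TZVP and ωB97M-V/def2-TZVP: the gap (the 3-chlorophenyl member's barrier less the (methoxycarbonyl)methyl member's) goes from -2.1 kcal/mol to -1.2 kcal/mol and so moves by 0.9 kcal/mol.

Among 202 counted pairs that 157 reactions of the class form, a barrier's move has a median size of 3.9 kcal/mol, a gap's move one of 0.2 kcal/mol, and eight of ten gaps move by no more than 0.4 kcal/mol; where the gap is called at M06-2X/def2-TZVP, in 83 pairs, the order holds at ωB97M-V/def2-TZVP in 77, turns in none and is too close to call in 6; this pair is among those counted.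

For a further pair of this class, the gap at M06-2X/def2-TZVP carries over to ωB97M-V/def2-TZVP as it is, within 0.4 kcal/mol in eight cases of ten; the barriers themselves move at least twice as far: 3.9 kcal/mol in the median against 0.2 kcal/mol; what is counted is what the change of level does to a pair's gap, not the error of either level.

Here the gap moves by 0.9 kcal/mol, which is beyond the allowance of 0.4 kcal/mol; the pair's order holds: the 3-chlorophenyl member has the lower barrier at M06-2X/def2-TZVP and at ωB97M-V/def2-TZVP.

How often such an estimate holds was counted on some computed cases of the class; for further cases it may hold less often.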